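I start with the groups around the ring as drawn: `CCC[C@:7]1(C)[CH2:9][O:4][C:6]1=O>>CCC[C:7](C)=[C:6]=O.[CH2:9]=[O:4]`. As drawn, from left to right, this step is a [2+2] cycloreversion of a beta-lactone to a ketene and a carbonyl compound. The reactant is a ring of four atoms: C7, C9, O4 and C6. C7 carries a propyl group and a methyl group, and it is a stereocentre as drawn. C9 is a methylene carbon with two hydrogens, joined to C7 and to the ring oxygen O4. C6 is the carbonyl carbon, joined to O4 and C7. The bonds C7-C9 and O4-C6 break, which cuts the ring into two molecules. C7-C6 rises to a double bond, and the stereocentre at C7 is gone. The ketene `CCC[C:7](C)=[C:6]=O` has the propyl and methyl groups on C7 and the carbonyl oxygen on C6. C9-O4 rises to a double bond. Formaldehyde, `[CH2:9]=[O:4]`, has C9 as its carbon and O4 as its oxygen. The zero of every barrier is the reactant at its lowest located minimum; every structure stays as optimised in the gas phase; a solvent model changes the energy alone; the barriers told here are electronic energies, all at B3LYP-D3(BJ)/def2-SVP. For this step a barrier of 60.3 kcal/mol in a conductor-like polarizable continuum model of acetonitrile stands beside one of 60.8 kcal/mol in the SMD (solvation model based on density) continuum model of acetonitrile, and the shift is +0.5 kcal/mol. Taking the 167 counted steps of the class together, the median of the shifts is +0.5 kcal/mol, and +0.3 kcal/mol to +0.8 kcal/mol is the span of eight in ten; this step, itself counted, lies within that span. With a further step of the class in view, the estimate of the barrier in the SMD model of acetonitrile is the value in the conductor-like model of acetonitrile plus 0.5 kcal/mol, plus or minus 0.3 kcal/mol (so far does the span reach from its median); no error of a continuum model is in that margin, only the spread of the shift; with 0.3 kcal/mol of margin on 0.5 kcal/mol, eight cases of ten share the sign of the shift, while its size runs from +0.3 kcal/mol to +0.8 kcal/mol. For the step at hand, 60.3 kcal/mol plus 0.5 kcal/mol gives 60.8 kcal/mol, the very value computed in the SMD model of acetonitrile, to the tenth; had nothing been added, 0.5 kcal/mol would lie between the two.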